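Which bonds change in the step `C[C:5]1=[C:6](c2c(F)c(F)c(F)c(F)c2F)[CH2:3][C:2](=O)[O:9][CH2:7]1>>C[C:5]([C:6](c1c(F)c(F)c(F)c(F)c1F)=[CH2:3])=[CH2:7].O=[C:2]=[O:9]`, and what sits at its reacting atoms? As drawn, from left to right, this step is a retro-hetero-Diels-Alder loss of carbon dioxide from a 3,6-dihydro-2-pyranone to a diene.

The reactant `C[C:5]1=[C:6](c2c(F)c(F)c(F)c(F)c2F)[CH2:3][C:2](=O)[O:9][CH2:7]1` is a six-membered ring of five carbons and one oxygen, and it holds one carbon-carbon double bond and a cyclic ester group. C5 bears a methyl group and C6 bears a pentafluorophenyl group, and these two atoms share the double bond of the ring. C3 is a methylene group that stands between C6 and the carbonyl carbon C2. C2 bears the carbonyl oxygen outside the ring and is bonded to the ring oxygen O9. O9 links C2 to C7, and C7 is a second methylene group, bonded to C5. The two methylene carbons bear hydrogens alone beyond their ring bonds. Every atom of the ring is a reacting atom, while the methyl group, the pentafluorophenyl group and the carbonyl oxygen stand outside the ring.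

Two ring bonds break: C3-C2 and C7-O9. C3-C6 rises to a double bond. C5-C7 rises to a double bond. O9-C2 rises to a double bond. C6-C5 drops to a single bond. No bond to hydrogen changes, and the pentafluorophenyl group stays bonded to C6. One molecule becomes two, and the ring is gone from both. C2 and its two oxygens now make up carbon dioxide, `O=C=O`. The open-chain diene `[CH2:7]=[C:5](C)[C:6](=[CH2:3])c1c(F)c(F)c(F)c(F)c1F` has a methylene end at C3 and another at C7.

Gas phase, electronic energies, barriers from the reactant at its lowest located minimum; the geometries come from B3LYP-D3(BJ)/def2-SVP. -2.5 kcal/mol: by so much this step's barrier moves from B3LYP-D3(BJ)/def2-SVP, 42.8 kcal/mol, to B3LYP-D3(BJ)/def2-TZVP, 40.3 kcal/mol. For that change the class's median is -2.9 kcal/mol over 476 steps computed alike; eight of ten lie between -3.5 kcal/mol and -2.3 kcal/mol; this step lies inside that span. Add the class's median to a barrier at B3LYP-D3(BJ)/def2-SVP: in eight of ten or more of these steps the sum lay within 0.6 kcal/mol of the barrier at B3LYP-D3(BJ)/def2-TZVP; on a next step of the class allow for as much. For this step the sum is 39.9 kcal/mol and the barrier at B3LYP-D3(BJ)/def2-TZVP 40.3 kcal/mol: 0.4 kcal/mol apart, within the allowance. With the geometries unchanged, a better level, ωB97M-V/def2-TZVP, gives this step a barrier of 49.3 kcal/mol.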